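`C[Si](C)(C)[N:8]=[N+:1]=[N-:7].O=[N+]([O-])[CH:6]=[CH2:9]>>C[Si](C)(C)[N:8]1[N:1]=[N:7][CH2:9][C@@H:6]1[N+](=O)[O-]`

`C[Si](C)(C)[N:8]=[N+:1]=[N-:7].COC[CH:6]=[CH2:9]>>COC[C@H:6]1[N:8]([Si](C)(C)C)[N:1]=[N:7][CH2:9]1`

Taken from left to right as drawn, the one reaction is a 1,3-dipolar cycloaddition of an azide to an alkene and so is the other.

The single change between the two structures is the group on C6: a nitro group in the nitro member, a methoxymethyl group in the methoxymethyl member. On the left-hand side of each reaction stand two molecules: trimethylsilyl azide, with its chain of N8, N1 and N7 and the silicon on N8, and an alkene with the double bond C6-C9. On the right-hand side of each stands one molecule, built on a five-membered ring of N8, N1, N7, C9 and C6. Two bonds form in both reactions, N8-C6 and N7-C9, and neither stands on the left-hand side. No bond between two atoms is gone: C6-C9 drops to a single bond, N8-N1 drops to a single bond, and the formal charges that N1 and N7 carry in the azide are absent from the ring. C6 is an atom whose bonds change, and the varied group sits directly on it on both sides. In the nitro member the nitrogen of the nitro group is bonded to C6. In the methoxymethyl member a methylene carbon is bonded to C6, and the oxygen stands one atom beyond it, with a methyl group at the end.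

The structures of reactants and products were optimised once, at B3LYP-D3(BJ)/def2-SVP, and both levels use them; which member has the lower, that is the more negative, reaction energy is said only for differences above 1.0 kcal/mol; what is compared throughout is the electronic reaction energy in the gas phase; either member's reaction energy is a difference between the separate, relaxed molecules of the two sides: right-hand side less left-hand side. At B3LYP/def2-SVP the reaction energy of the nitro member is -19.2 kcal/mol and that of the methoxymethyl member -17.1 kcal/mol; the nitro member's reaction energy is the lower of the two, by 2.1 kcal/mol. Taken at B3LYP-D3(BJ)/def2-SVP, the reaction energy is -27.0 kcal/mol in the nitro member's case and -26.0 kcal/mol in the methoxymethyl member's: too close to call, the difference being 1.0 kcal/mol. Run the methoxymethyl member's reaction forwards and the nitro member's backwards, on paper: the energy of that exchange is the methoxymethyl member's reaction energy less the nitro member's. From B3LYP/def2-SVP to B3LYP-D3(BJ)/def2-SVP, -7.8 kcal/mol is the shift of the nitro member's reaction energy and -8.9 kcal/mol that of the methoxymethyl member's; the difference between the two changes by 1.1 kcal/mol, from +2.1 kcal/mol to +1.0 kcal/mol. The count for this class covers 490 pairs built from 505 reactions: a reaction energy shifts by 7.2 kcal/mol in the median, a difference by 0.7 kcal/mol (sizes only); eight in ten differences change by 1.2 kcal/mol at most; of 353 pairs with a lower member at B3LYP/def2-SVP, that member is still the lower at B3LYP-D3(BJ)/def2-SVP in 310, the other one in none, and the call is too close in 43; this pair was itself counted. If a further pair from the class is to be judged, the difference at B3LYP/def2-SVP serves as the estimate at B3LYP-D3(BJ)/def2-SVP, to within 1.2 kcal/mol eight times out of ten; in 310 of the 353 ranked pairs the lower member stays the same; for a single reaction energy the median shift is 7.2 kcal/mol, two times the difference's 0.7 kcal/mol or more; agreement between the two settings is counted; the accuracy of either level is a separate matter. This pair: a change of 1.1 kcal/mol in the difference, within the 1.2 kcal/mol that covers eight pairs in ten; the ranking that can be given at B3LYP/def2-SVP, with the nitro member lower, is too close to call at B3LYP-D3(BJ)/def2-SVP.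

How often such an estimate holds was counted on some computed cases of the class; for further cases it may hold less often.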